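`C[Si](C)(C)O[CH2:2][CH2:8][S@@:9](C)=[O:5]>>C[S:9][OH:5].C[Si](C)(C)O[CH:2]=[CH2:8]`

`C[S@@:9](=[O:5])[CH2:8][CH2:2]C=O>>C[S:9][OH:5].O=C[CH:2]=[CH2:8]`

The two reactions shown share their class: either one, taken from left to right as drawn, is a sulfoxide syn elimination.

The trimethylsiloxy member and the formyl member both have one molecule on the left-hand side and two on the right-hand side, and the reacting atoms carry the same labels in each. The left-hand molecule is in both cases a methyl sulfoxide: the sulfur S9 bears the oxygen O5 and the methylene carbon C8, and C8 is joined to C2, which carries the hydrogen H2. On the right-hand side, one molecule is common to both members: S9 keeps its methyl group and is joined to O5, and O5 carries the former H2. The other right-hand molecule is an alkene built on C2 and C8. The H2-O5 bond is new on the right-hand side. The H2-C2 bond and the C8-S9 bond are gone. The C2-C8 bond rises to a double bond, and the S9-O5 bond drops to a single bond. The one group changed is the substituent on C2: a trimethylsiloxy group, attached through its oxygen, in the trimethylsiloxy member, and a formyl group, attached through its carbon, in the formyl member. On the left-hand side this group sits on C2, next to C8. On the right-hand side it sits on C2 at one end of the new double bond, with C8 at the other end.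

Which member has the lower, that is the more negative, reaction energy is said only for differences above 1.0 kcal/mol; one definition serves both members: right-hand side less left-hand side, taken between the separate, relaxed molecules of the two sides; only the level changes; the reaction energies stay electronic and in the gas phase; the four numbers rest on the structures optimised at B3LYP-D3(BJ)/def2-SVP.

Taken at B3LYP/def2-SVP, the reaction energy is 3.4 kcal/mol in the trimethylsiloxy member's case and 5.3 kcal/mol in the formyl member's, so that the trimethylsiloxy member lies 1.9 kcal/mol lower.

The trimethylsiloxy member has a reaction energy of 11.7 kcal/mol at B3LYP-D3(BJ)/def2-SVP, the formyl member one of 11.4 kcal/mol: too close to call, the difference being 0.3 kcal/mol.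

The difference, the formyl member's reaction energy less the trimethylsiloxy member's, is itself a reaction energy: that of a formal exchange, the formyl member's reaction run forwards and the trimethylsiloxy member's run backwards.

Between B3LYP/def2-SVP and B3LYP-D3(BJ)/def2-SVP the shifts in reaction energy are +8.3 kcal/mol for the trimethylsiloxy member, +6.1 kcal/mol for the formyl member: the difference goes from +1.9 kcal/mol to -0.3 kcal/mol, a change of 2.2 kcal/mol.

The count for this class covers 74 pairs built from 69 reactions: this change of level shifts a reaction energy by 7.0 kcal/mol and the difference within a pair by 0.8 kcal/mol, median sizes; in eight pairs out of ten the difference changes by at most 1.4 kcal/mol; for the 57 pairs that can be ranked at B3LYP/def2-SVP, the ranking at B3LYP-D3(BJ)/def2-SVP is the same in 42, reversed in none and too close to call in 15; this pair is part of that count.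

In the case of one more pair from this class, take the difference at B3LYP-D3(BJ)/def2-SVP to be its value at B3LYP/def2-SVP: within 1.4 kcal/mol of that value eight times out of ten; the ranking is kept in 42 of 57 ranked pairs; for a single reaction energy the median shift is 7.0 kcal/mol, two times the difference's 0.8 kcal/mol or more; agreement between the two settings is counted; the accuracy of either level is a separate matter.

The rule, applied to this pair, misses by 2.2 kcal/mol, outside the 1.4 kcal/mol allowed; and a ranking is possible at B3LYP/def2-SVP (the trimethylsiloxy member lower) but not at B3LYP-D3(BJ)/def2-SVP.

How often such an estimate holds was counted on some computed cases of the class; for further cases it may hold less often.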